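`FC(F)(F)[C:6]#[N+:2][S-:9].C[C:1](C)=[N:8]C(F)(F)F`

Let us begin with what sits on the reacting atoms. In one partner a trifluoromethyl group stands on C6, which is triply bonded to N2; N2 bears the formal positive charge, and S9, attached to N2, bears the negative one. In the other partner two methyl groups stand on C1, which is doubly bonded to N8, and N8 carries a trifluoromethyl group. Here is the step: `FC(F)(F)[C:6]#[N+:2][S-:9].C[C:1](C)=[N:8]C(F)(F)F>>C[C:1]1(C)[C:6](C(F)(F)F)=[N:2][S:9][N:8]1C(F)(F)F`. Two bonds form, C6-C1 and S9-N8, while C6-N2 drops to a double bond and C1-N8 drops to a single bond. The product is drawn with a five-membered ring.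

As drawn, from left to right, this step is a 1,3-dipolar cycloaddition of a nitrile sulfide to an imine. This way round is computed here as a rival to the other one; whether partners of these two kinds take it in an experiment is not said here.

How high is the pass on the way to that ring? And when we say "the barrier", which number do we mean? To fix our terms: what follows is electronic energy at ωB97M-V/def2-TZVP on geometries from B3LYP-D3(BJ)/def2-SVP in the gas phase wherever nothing else is named, with each barrier counted from the separated molecules.

The calculation gives a barrier of 12.2 kcal/mol in electronic energy above the separated molecules at ωB97M-V/def2-TZVP//B3LYP-D3(BJ)/def2-SVP in the gas phase. Zero-point energy brings us to a barrier of 13.5 kcal/mol in electronic energy with zero-point energy above the separated molecules at ωB97M-V/def2-TZVP//B3LYP-D3(BJ)/def2-SVP in the gas phase. Next on the ladder stands a barrier of 12.7 kcal/mol in enthalpy above the separated molecules at ωB97M-V/def2-TZVP//B3LYP-D3(BJ)/def2-SVP in the gas phase.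

The free energy of activation is the free-energy difference between the saddle point and the separated molecules in their chosen standard state. The harmonic treatment brings a barrier of 28.2 kcal/mol in free energy (harmonic, 1 atm) above the separated molecules at ωB97M-V/def2-TZVP//B3LYP-D3(BJ)/def2-SVP in the gas phase. Low modes handled after Grimme bring a barrier of 28.0 kcal/mol in free energy (low modes after Grimme, 1 atm) above the separated molecules at ωB97M-V/def2-TZVP//B3LYP-D3(BJ)/def2-SVP in the gas phase. A change of standard state brings a barrier of 26.3 kcal/mol in free energy (harmonic, 1 M) above the separated molecules at ωB97M-V/def2-TZVP//B3LYP-D3(BJ)/def2-SVP in the gas phase. With the Grimme low modes, the same change brings a barrier of 26.1 kcal/mol in free energy (low modes after Grimme, 1 M) above the separated molecules at ωB97M-V/def2-TZVP//B3LYP-D3(BJ)/def2-SVP in the gas phase.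

What happens when we keep the geometries and swap the method? On the geometries optimised at B3LYP-D3(BJ)/def2-SVP, the saddle point's and those of the minima on both sides, the barrier in electronic energy above the separated molecules in the gas phase comes to 6.9 kcal/mol at B3LYP-D3(BJ)/def2-SVP, 11.8 kcal/mol at B3LYP-D3(BJ)/def2-TZVP, 11.2 kcal/mol at M06-2X/6-311+G(d,p), 6.6 kcal/mol at PBE0-D3(BJ)/def2-SVP and 12.2 kcal/mol at ωB97M-V/def2-TZVP. Taking the geometry's own level as our reference, going from B3LYP-D3(BJ)/def2-SVP to B3LYP-D3(BJ)/def2-TZVP//B3LYP-D3(BJ)/def2-SVP, in electronic energy in the gas phase, raises the barrier, counted from the separated molecules, by 4.9 kcal/mol. In the same comparison, going from B3LYP-D3(BJ)/def2-SVP to M06-2X/6-311+G(d,p)//B3LYP-D3(BJ)/def2-SVP, in electronic energy in the gas phase, raises the barrier, counted from the separated molecules, by 4.3 kcal/mol. Then, going from B3LYP-D3(BJ)/def2-SVP to PBE0-D3(BJ)/def2-SVP//B3LYP-D3(BJ)/def2-SVP, in electronic energy in the gas phase, moves the barrier, counted from the separated molecules, by 0.3 kcal/mol, which counts as about the same.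

What about a continuum around the molecules? Beginning with the first solvent, going from the gas phase to a conductor-like polarizable continuum model of toluene at B3LYP-D3(BJ)/def2-SVP, in electronic energy, raises the barrier, counted from the separated molecules, by 1.5 kcal/mol. With the second model, going from the gas phase to the SMD (solvation model based on density) continuum model of toluene at B3LYP-D3(BJ)/def2-SVP, in electronic energy, raises the barrier, counted from the separated molecules, by 2.7 kcal/mol. Turning to the other solvent, going from the gas phase to a conductor-like polarizable continuum model of acetonitrile at B3LYP-D3(BJ)/def2-SVP, in electronic energy, raises the barrier, counted from the separated molecules, by 2.9 kcal/mol. With its second model, going from the gas phase to the SMD (solvation model based on density) continuum model of acetonitrile at B3LYP-D3(BJ)/def2-SVP, in electronic energy, raises the barrier, counted from the separated molecules, by 3.8 kcal/mol.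

Where does the path lead? The geometry's own level shows a reaction energy of -25.3 kcal/mol in electronic energy between the minima at the two ends of the path at B3LYP-D3(BJ)/def2-SVP in the gas phase. The step ends with a reaction energy of -37.0 kcal/mol in electronic energy between the minima at the two ends of the path at ωB97M-V/def2-TZVP//B3LYP-D3(BJ)/def2-SVP in the gas phase.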